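`C[C:4]#[N+:5][O-:2].O=[N+]([O-])/[CH:9]=[CH:7]/C(F)(F)F`

As drawn, a methyl group sits on C4 of acetonitrile oxide, while a nitro group and a trifluoromethyl group sit on the two alkene carbons of its partner. Acetonitrile oxide, `C[C:4]#[N+:5][O-:2]`, is a chain of three reacting atoms: C4 is triply bonded to N5, and N5 is singly bonded to O2. N5 carries a formal positive charge and O2 a formal negative charge. C4 bears the methyl group and no hydrogen. The partner, `O=[N+]([O-])/[CH:9]=[CH:7]/C(F)(F)F`, is an alkene with a double bond between C7 and C9. Each of these two carbons bears one hydrogen. C9 bears the nitro group through the nitro nitrogen, and C7 bears the trifluoromethyl group through its carbon. The two groups stand trans across the double bond.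

The reaction is written `C[C:4]#[N+:5][O-:2].O=[N+]([O-])/[CH:9]=[CH:7]/C(F)(F)F>>C[C:4]1=[N:5][O:2][C@H:9]([N+](=O)[O-])[C@H:7]1C(F)(F)F`. Two bonds form in the same step: C4-C7 forms between the methyl-bearing carbon and the carbon with the trifluoromethyl group, and O2-C9 forms between the oxygen and the carbon with the nitro group. At the transition state, the reacting atoms form a ring of five atoms. C4-N5 drops to a double bond, and C7-C9 drops to a single bond. No bond breaks as drawn.

The product, `C[C:4]1=[N:5][O:2][C@H:9]([N+](=O)[O-])[C@H:7]1C(F)(F)F`, contains a five-membered ring of three carbons, one nitrogen and one oxygen. Around this ring, C4 is joined to N5, N5 to O2, O2 to C9, C9 to C7, and C7 back to C4. The methyl group stays on C4, the ring carbon double-bonded to N5. The nitro group stays on C9, next to the ring oxygen, and the trifluoromethyl group stays on C7, next to C4. Each of C7 and C9 keeps its hydrogen and is drawn as a stereocentre. N5 and O2 carry no formal charge in the product, and the nitro group keeps its own charges.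

For this reaction's class there is a card, counted over 37 reactions that we computed ourselves; as drawn, each is a 1,3-dipolar cycloaddition of a nitrile oxide to an alkene, and each has a path that joins its two ends; all of them pair a nitrile oxide with an (E)-1,2-disubstituted alkene, come from parent structures in which the group on the nitrile oxide's carbon and the (E) group on the beta carbon of the nitroalkene are varied, and have 13 to 16 non-hydrogen atoms in all. Energies are electronic energies at ωB97M-V/def2-TZVP//B3LYP-D3(BJ)/def2-SVP in the gas phase; a barrier counts from the separated molecules. Eight of ten barriers of the card lie between 8.7 kcal/mol and 14.1 kcal/mol; the median is 11.5 kcal/mol. With each member left out in turn, the median of the others misses its barrier by 1.8 kcal/mol on the mean and comes within two kcal/mol for 65% of them. This reaction's own estimate, made without it, is 11.5 kcal/mol. Its calculated barrier is 8.1 kcal/mol. That lies under the lower end of the span of the card's middle eight tenths. At 3.4 kcal/mol too high, the estimate's miss is larger than the card's mean error of 1.8 kcal/mol. At the saddle point, for C4-C7 eight of ten of the card's reactions have 2.10 Å to 2.23 Å, the card estimates 2.19 Å, and the calculation gives 2.18 Å; for O2-C9 eight of ten of the card's reactions have 2.22 Å to 2.42 Å, the card estimates 2.31 Å, and the calculation gives 2.23 Å. The saddle point is early, judged by how far the bond changes have come.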